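The exam question: for the step `COc1ccc([C:5]2=[CH:9][CH:4]=[CH:6][C@@H:7]2[SiH3:2])cc1>>COc1ccc([C:5]2=[CH:7][C@@H:6]([SiH3:2])[CH:4]=[CH:9]2)cc1`, how high is the barrier, and how far does that number differ from one level of theory to another?

Start with what the drawing shows. The ring on the left has five carbon atoms: C5, C9, C4, C6 and C7. C5 carries the methoxyphenyl group and stays attached to it on both sides of the arrow. C7 stands next to C5 in the ring and carries the silyl group and one hydrogen. The other ring neighbour of C7 is C6, which carries one hydrogen on the left. C9-C5 and C6-C4 are drawn as the two double bonds of the ring.

On the right the silyl group stands on C6, one ring bond away from its old place, and C7 keeps one hydrogen. Si2-C7 breaks and Si2-C6 forms. In the drawing, C7-C5 and C4-C9 each rise to a double bond, while C6-C4 and C9-C5 each drop to a single bond.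

The step drawn here, read from left to right, is a [1,5]-sigmatropic shift of a silyl group around a cyclopentadiene ring.

The saddle point and the minima on both sides were optimised at B3LYP-D3(BJ)/def2-SVP, and each other level named here is a single point on those geometries. Two questions stay open. What barrier does each level give? What reaction energy does each level give?

Now the energies: what follows is electronic energy at B3LYP-D3(BJ)/def2-SVP in the gas phase wherever nothing else is named, with each barrier counted from the reactant at its lowest located minimum. Optimisation ends at a saddle point with a barrier in electronic energy above the reactant at its lowest located minimum at B3LYP-D3(BJ)/def2-SVP in the gas phase that comes to 15.0 kcal/mol. Beside it stands a barrier in electronic energy above the reactant at its lowest located minimum at M06-2X/def2-TZVP//B3LYP-D3(BJ)/def2-SVP in the gas phase that comes to 12.1 kcal/mol. Then comes a barrier in electronic energy above the reactant at its lowest located minimum at ωB97M-V/def2-TZVP//B3LYP-D3(BJ)/def2-SVP in the gas phase that comes to 12.9 kcal/mol. The third entry is a barrier in electronic energy above the reactant at its lowest located minimum at ωB97X-D/def2-SVP//B3LYP-D3(BJ)/def2-SVP in the gas phase that comes to 14.4 kcal/mol.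

The two ends of the path come next, with the levels taken in the same order. The calculation assigns the step as drawn a 1.7 kcal/mol reaction energy in electronic energy between the separate, relaxed molecules of the two sides at B3LYP-D3(BJ)/def2-SVP in the gas phase. Then comes a 1.1 kcal/mol reaction energy in electronic energy between the separate, relaxed molecules of the two sides at M06-2X/def2-TZVP//B3LYP-D3(BJ)/def2-SVP in the gas phase. Next stands a 0.8 kcal/mol reaction energy in electronic energy between the separate, relaxed molecules of the two sides at ωB97M-V/def2-TZVP//B3LYP-D3(BJ)/def2-SVP in the gas phase. The last entry is a 1.3 kcal/mol reaction energy in electronic energy between the separate, relaxed molecules of the two sides at ωB97X-D/def2-SVP//B3LYP-D3(BJ)/def2-SVP in the gas phase.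

What remains is the size of each shift in the barrier, counted against the level at which the geometries were optimised. Going from B3LYP-D3(BJ)/def2-SVP to M06-2X/def2-TZVP//B3LYP-D3(BJ)/def2-SVP, in electronic energy in the gas phase, lowers the barrier, counted from the reactant at its lowest located minimum, by 2.9 kcal/mol. Next, going from B3LYP-D3(BJ)/def2-SVP to ωB97M-V/def2-TZVP//B3LYP-D3(BJ)/def2-SVP, in electronic energy in the gas phase, lowers the barrier, counted from the reactant at its lowest located minimum, by 2.1 kcal/mol. Finally, going from B3LYP-D3(BJ)/def2-SVP to ωB97X-D/def2-SVP//B3LYP-D3(BJ)/def2-SVP, in electronic energy in the gas phase, moves the barrier, counted from the reactant at its lowest located minimum, by 0.6 kcal/mol, which counts as about the same.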